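What sits at the atoms that react? In `Fc1cc(F)cc([C:9]#[N+:6][S-:1])c1`, C9 carries a phenyl ring with two fluorine atoms, each meta to the ring carbon joined to C9, and C9 is also triply bonded to N6. N6 bears a formal plus charge and is bonded to S1, which bears a formal minus charge and has no other neighbour. In `C[C:4]#[C:8]Br`, look at the two ends of the triple bond: C4 carries a methyl group and C8 carries a bromine atom. None of these five atoms bears a hydrogen. Written out, the step is `Fc1cc(F)cc([C:9]#[N+:6][S-:1])c1.C[C:4]#[C:8]Br>>C[c:4]1[s:1][n:6][c:9](-c2cc(F)cc(F)c2)[c:8]1Br`. The step drawn here, read from left to right, is a 1,3-dipolar cycloaddition of a nitrile sulfide to an alkyne.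

Which atoms meet? Read the labels across the arrow. Two bonds form: C9-C8 joins the carbon with the fluorinated phenyl ring to the carbon with the bromine, and S1-C4 joins the sulfur to the carbon with the methyl group. Does anything break? Nothing does: the sulfur and the nitrogen stay bonded to each other, and the two molecules simply join at both ends. What about the two triple bonds? C9-N6 and C8-C4 are each drawn triple on the left, and each is a bond of a new ring on the right. That ring, in `C[c:4]1[s:1][n:6][c:9](-c2cc(F)cc(F)c2)[c:8]1Br`, has five atoms, with sulfur and nitrogen as neighbours: S1, N6, C9, C8 and C4. C4 keeps its methyl group, C8 its bromine and C9 its fluorinated phenyl ring.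

Geometries from B3LYP-D3(BJ)/def2-SVP; on them electronic energies in the gas phase, barriers from the separated molecules. +3.2 kcal/mol: by so much this step's barrier moves from B3LYP-D3(BJ)/def2-SVP, 8.9 kcal/mol, to ωB97M-V/def2-TZVP, 12.1 kcal/mol. Its class, 298 steps computed alike, has a median of +3.9 kcal/mol for that change, with eight of ten from +3.2 kcal/mol to +5.3 kcal/mol: this step lies at the lower edge of that span. What to allow for on a next step of this class computed alike: 1.4 kcal/mol around the barrier at B3LYP-D3(BJ)/def2-SVP with the class's median added, as in eight of ten or more of these steps. For this step too the sum came within the allowance: 12.8 kcal/mol, 0.7 kcal/mol from its barrier at ωB97M-V/def2-TZVP.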